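`CC[C@:7]12[N:9]=[N:10][C@H:3]([N:11]=[N:2]1)[C:4](C)=[CH:1]2`

The bonds that have to break are C7-N2 and N11-C3, and no pair of atoms gains a bond that it lacks on the left of `CC[C@:7]12[N:9]=[N:10][C@H:3]([N:11]=[N:2]1)[C:4](C)=[CH:1]2>>CC[c:7]1[n:9][n:10][cH:3][c:4](C)[cH:1]1.[N:11]#[N:2]`. The step drawn here, read from left to right, is a retro-Diels-Alder loss of dinitrogen from the bicyclic adduct of an azine and an alkyne. The reactant `CC[C@:7]12[CH:1]=[C:4](C)[C@H:3]([N:10]=[N:9]1)[N:11]=[N:2]2` is a bicycle with two bridgehead carbons, C7 and C3, joined by three bridges of two atoms each: N9 and N10, N2 and N11, C1 and C4. Each bridge carries one double bond as drawn. C7 bears the ethyl group and C3 a hydrogen; in the carbon bridge, C4 bears the methyl group and C1 a hydrogen. Loss of C7-N2 and N11-C3 releases the bridge of N2 and N11 as the separate molecule `[N:11]#[N:2]`, in which N2-N11 is a triple bond. The six atoms C7, N9, N10, C3, C4 and C1 make up the ring of the second product, the pyridazine `CC[c:7]1[cH:1][c:4](C)[cH:3][n:10][n:9]1`, with N9 and N10 as its adjacent nitrogens. C7-N9, C7-C1, C3-N10 and C3-C4, single in the reactant, gain double-bond character in this ring. N10-N9 and C1-C4, double in the reactant, become ring bonds of the same pyridazine. Each reaction energy is taken between the separate, relaxed molecules of the two sides; the geometries come from B3LYP-D3(BJ)/def2-SVP and stay the same at both levels; electronic energies in the gas phase are used throughout. At B3LYP/def2-SVP this step's reaction energy is -64.3 kcal/mol; at B3LYP-D3(BJ)/def2-SVP it is -58.9 kcal/mol; the shift is +5.4 kcal/mol. In this class, with 54 steps counted, the shift has its median at +5.2 kcal/mol; +5.0 kcal/mol to +5.4 kcal/mol holds eight of ten; this step is among those counted and lies at the upper end of that span. On a further step of the class, add 5.2 kcal/mol to the value at B3LYP/def2-SVP, and the result estimates that step's reaction energy at B3LYP-D3(BJ)/def2-SVP, give or take 0.2 kcal/mol, that span's farthest reach from its median; that margin is on the change of level alone. For this step the rule yields -64.3 kcal/mol plus 5.2 kcal/mol, that is -59.1 kcal/mol, where B3LYP-D3(BJ)/def2-SVP gives -58.9 kcal/mol, 0.2 kcal/mol away, inside the margin; without the median shift the two values lie 5.4 kcal/mol apart.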